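Let me start with the drawn structures. The diene is `CS(=O)(=O)/[CH:8]=[CH:9]/[CH:1]=[CH2:4]`. I read a methylsulfonyl group on its terminus C8, then the double bond C9-C8, the single bond C1-C9, and the double bond C4-C1 with a bare methylene end at C4. The second partner is `O=C1OC[CH:7]=[CH:5]1`, a five-membered lactone. Its double bond is C5-C7. C5 is bonded to the ring carbonyl carbon. C7 is bonded to the ring methylene, and that methylene carries the ring oxygen.

Each partner offers two ends, and I see two ways to pair them. Either way a six-membered ring closes. C1-C9 rises to a double bond. C4-C1, C9-C8 and C5-C7 each drop to a single bond. One way pairs C4 with C5 and C8 with C7: C4-C5 and C8-C7 form. This is the meta pairing, here in its exo form: `CS(=O)(=O)/[CH:8]=[CH:9]/[CH:1]=[CH2:4].O=C1OC[CH:7]=[CH:5]1>>CS(=O)(=O)[C@H:8]1[CH:9]=[CH:1][CH2:4][C@@H:5]2C(=O)OC[C@H:7]12`. The other way pairs C4 with C7 and C8 with C5: C4-C7 and C8-C5 form. This is the ortho pairing, again in its exo form: `CS(=O)(=O)/[CH:8]=[CH:9]/[CH:1]=[CH2:4].O=C1OC[CH:7]=[CH:5]1>>CS(=O)(=O)[C@H:8]1[CH:9]=[CH:1][CH2:4][C@@H:7]2COC(=O)[C@H:5]12`. Each pairing also has an endo form with the same bonds. That gives four paths: exo meta, exo ortho, endo ortho and endo meta.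

What might one anticipate from the structures alone? The forecaster reasoned that the largest frontier coefficient of the diene would stay at C4, the unsubstituted end. It reasoned that C7 would carry the larger coefficient in the accepting orbital of the lactone. The forecaster expected that these two coefficients would pair up in the ortho bond C4-C7. It argued that the meta pairing would mismatch the coefficients and that both meta paths would sit above both ortho paths. It thought that endo would sit below exo within each pairing, with the lactone carbonyl profiting from overlap in the endo arrangement. The barriers should then rise from endo ortho through exo ortho and endo meta to exo meta.

Energies are given in electronic energy at ωB97M-V/def2-TZVP//B3LYP-D3(BJ)/def2-SVP in the gas phase, unless something else is named, and a barrier is counted from the separated molecules. The blind forecast that the barriers would rise in the order the endo ortho path, the exo ortho path, the endo meta path and the exo meta path does not hold: in rising order of the barrier in electronic energy above the separated molecules at ωB97M-V/def2-TZVP//B3LYP-D3(BJ)/def2-SVP in the gas phase: the endo meta path, 16.7 kcal/mol; the exo meta path, 17.9 kcal/mol; the exo ortho path, 21.3 kcal/mol, and the endo ortho path, 21.4 kcal/mol, about the same.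

Next I follow the bonds, and charges are IAO charges and bond orders are Wiberg bond orders in the IAO basis, at B3LYP-D3(BJ)/def2-SVP. All four paths have a ring of six reacting atoms at the transition state. I ask how far the two new bonds have come on each. The two forming bonds have made 35% of their change in bond order on average at the transition state of the exo meta path, and the two forming bonds have made 36% of their change in bond order on average at the transition state of the exo ortho path. I go on to the endo forms. The two forming bonds have made 36% of their change in bond order on average at the transition state of the endo ortho path, and the two forming bonds have made 35% of their change in bond order on average at the transition state of the endo meta path. I commit to one statement on the position: the transition state is early in all four paths.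

How evenly do the two new bonds share the change? In rising order of the synchronicity at the transition state: the endo ortho path, 0.79, and the exo ortho path, 0.84, about the same; the endo meta path, 0.96, and the exo meta path, 0.97, about the same. I check the meta pairing bond by bond. C8-C7 and C4-C5 are about equally far along at the transition state of the exo meta path, and C8-C7 and C4-C5 are about equally far along at the transition state of the endo meta path.

Now I set the two meta forms side by side. The endo meta path is favoured over the exo meta path, of the paths computed, and the barrier in electronic energy above the separated molecules at ωB97M-V/def2-TZVP//B3LYP-D3(BJ)/def2-SVP in the gas phase of the exo meta path lies 1.2 kcal/mol above that of the endo meta path. I cross over to the exo ortho path: the barrier in electronic energy above the separated molecules at ωB97M-V/def2-TZVP//B3LYP-D3(BJ)/def2-SVP in the gas phase of the endo meta path lies 4.6 kcal/mol below that of the exo ortho path. The endo ortho path comes next: the barrier in electronic energy above the separated molecules at ωB97M-V/def2-TZVP//B3LYP-D3(BJ)/def2-SVP in the gas phase of the endo meta path lies 4.7 kcal/mol below that of the endo ortho path. The whole series spans a range of 4.7 kcal/mol between the lowest and the highest value of the barrier in electronic energy above the separated molecules at ωB97M-V/def2-TZVP//B3LYP-D3(BJ)/def2-SVP in the gas phase in the series.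

I also look at the products against the starting molecules. In rising order of the reaction energy in electronic energy between the separate, relaxed molecules of the two sides at ωB97M-V/def2-TZVP//B3LYP-D3(BJ)/def2-SVP in the gas phase: the exo ortho path, -45.5 kcal/mol, and the exo meta path, -45.0 kcal/mol, about the same; the endo ortho path, -42.7 kcal/mol, and the endo meta path, -42.1 kcal/mol, about the same.

Now the charges at the transition states. I watch C8, the carbon that bears the sulfonyl group. On the two exo paths I find -0.37 e on C8 at the transition state of the exo meta path and -0.34 e on C8 at the transition state of the exo ortho path. On the two endo paths I find -0.35 e on C8 at the transition state of the endo ortho path and -0.38 e on C8 at the transition state of the endo meta path.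

Does the charge on C8 go along with the barrier here?

Among the four paths, in every pair that differs in both, the lower barrier in electronic energy above the separated molecules at ωB97M-V/def2-TZVP//B3LYP-D3(BJ)/def2-SVP in the gas phase goes with the more negative charge on C8 at the transition state; in two further pairs the barrier differs though that charge does not.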